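Notes to self: one saddle point, several levels. In `[CH2:5]=[S+:3][O-:2]` the reacting ends are C5, a bare methylene end double-bonded to S3, and O2, the formally negative oxygen on the formally positive S3. In `c1coc(C[C:4]#[CH:8])n1` the triple bond runs between C4 and C8. C8 is the terminal carbon with its one hydrogen. C4 carries a methylene linker to the oxazole ring, attached at the ring carbon between oxygen and nitrogen.

The product as drawn is `c1coc(C[C:4]2=[CH:8][CH2:5][S:3][O:2]2)n1`. Two bonds form, C5-C8 and O2-C4, and a ring of five atoms closes: O2, S3, C5, C8, C4. C5-S3 drops to a single bond. C8-C4 is triple on the left and double on the right. As drawn, from left to right, this step is a 1,3-dipolar cycloaddition of a sulfine (a thiocarbonyl oxide) to an alkyne. At the saddle point the reacting atoms form a ring of five atoms.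

The saddle point and the minima on both sides were optimised at B3LYP-D3(BJ)/def2-SVP. Every other level here is a single point on those geometries. How far does the barrier of this step differ from level to level, and in which direction? What does the reaction energy come to at each level?

Unless the sentence names something else, read every energy as electronic energy at B3LYP-D3(BJ)/def2-SVP in the gas phase and every barrier as measured from the separated molecules.

The first of the other levels keeps the functional and has another basis set: going from B3LYP-D3(BJ)/def2-SVP to B3LYP-D3(BJ)/6-31G(d)//B3LYP-D3(BJ)/def2-SVP, in electronic energy in the gas phase, moves the barrier, counted from the separated molecules, by 0.8 kcal/mol: the two values count as about the same. The second has that same basis set with another functional, and going from B3LYP-D3(BJ)/def2-SVP to M06-2X/6-31G(d)//B3LYP-D3(BJ)/def2-SVP, in electronic energy in the gas phase, raises the barrier, counted from the separated molecules, by 2.9 kcal/mol. The third differs from the geometry's own level in functional and basis set alike, and going from B3LYP-D3(BJ)/def2-SVP to PBE0-D3(BJ)/def2-TZVP//B3LYP-D3(BJ)/def2-SVP, in electronic energy in the gas phase, raises the barrier, counted from the separated molecules, by 5.4 kcal/mol.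

Now the barriers themselves. The geometry's own level has a 9.9 kcal/mol barrier in electronic energy above the separated molecules at B3LYP-D3(BJ)/def2-SVP in the gas phase. The first single point has a 9.1 kcal/mol barrier in electronic energy above the separated molecules at B3LYP-D3(BJ)/6-31G(d)//B3LYP-D3(BJ)/def2-SVP in the gas phase. The second single point has a 12.8 kcal/mol barrier in electronic energy above the separated molecules at M06-2X/6-31G(d)//B3LYP-D3(BJ)/def2-SVP in the gas phase. The third single point has a 15.3 kcal/mol barrier in electronic energy above the separated molecules at PBE0-D3(BJ)/def2-TZVP//B3LYP-D3(BJ)/def2-SVP in the gas phase.

Now the other end of the path, the ring product against the two starting molecules. The geometry's own level has a reaction energy that comes to -68.2 kcal/mol in electronic energy between the separate, relaxed molecules of the two sides at B3LYP-D3(BJ)/def2-SVP in the gas phase. For the first single point there is a reaction energy that comes to -67.7 kcal/mol in electronic energy between the separate, relaxed molecules of the two sides at B3LYP-D3(BJ)/6-31G(d)//B3LYP-D3(BJ)/def2-SVP in the gas phase. The second single point has a reaction energy that comes to -72.4 kcal/mol in electronic energy between the separate, relaxed molecules of the two sides at M06-2X/6-31G(d)//B3LYP-D3(BJ)/def2-SVP in the gas phase. The third single point has a reaction energy that comes to -58.5 kcal/mol in electronic energy between the separate, relaxed molecules of the two sides at PBE0-D3(BJ)/def2-TZVP//B3LYP-D3(BJ)/def2-SVP in the gas phase. Outside that comparison, ωB97M-V/def2-TZVP, which benchmarks usually find more accurate, gives this step a barrier of 19.8 kcal/mol and a reaction energy of -55.0 kcal/mol on the same geometries.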